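The bonds to be made in `COc1ccc(/[CH:1]=[N+:5](/C)[O-:4])cc1.C1[CH:7]=[CH:6]1>>COc1ccc([C@@H:1]2[N:5](C)[O:4][C@@H:6]3C[C@H:7]23)cc1` are C1-C7 and O4-C6, and no bond is broken outright as drawn.

The step drawn here, read from left to right, is a 1,3-dipolar cycloaddition of a nitrone to an alkene.

The nitrone `COc1ccc(/[CH:1]=[N+:5](/C)[O-:4])cc1` has C1 as its carbon end: C1 bears one hydrogen and a phenyl ring with a methoxy group para to C1, and it is joined to N5 by a double bond. N5 bears a methyl group and O4, with a formal positive charge on N5 and a formal negative charge on O4. The alkene `[CH:6]1=[CH:7]C1` is cyclopropene: C6 and C7 are joined by the double bond, each bears one hydrogen, and a methylene carbon links them to close a three-membered ring. The atoms of the nitrone that take up new bonds are its two ends, C1 and O4, with N5 between them. C1 attaches to C7 and O4 attaches to C6. C1-N5 drops to a single bond, and C7-C6 drops to a single bond. N5-O4 is drawn as a single bond on both sides of the arrow. At the saddle point the reacting atoms form a ring of five atoms, and the calculation has this transition state exo. The product holds a new five-membered ring of C1, N5, O4, C6 and C7, fused to the three-membered ring through C6 and C7. Its formal charges are gone, and C1, C6 and C7 are drawn as defined stereocentres.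

Both barriers are electronic energies in the gas phase, counted from the separated molecules, on geometries from B3LYP-D3(BJ)/def2-SVP. -8.7 kcal/mol: by so much this step's barrier moves from B3LYP/def2-SVP, 13.5 kcal/mol, to B3LYP-D3(BJ)/def2-SVP, 4.8 kcal/mol. Over 299 steps of the class, computed alike, that change has a median of -8.6 kcal/mol; its middle eight tenths run from -10.1 kcal/mol to -7.3 kcal/mol: this step lies inside that span. What to allow for on a next step of this class computed alike: 1.5 kcal/mol around the barrier at B3LYP/def2-SVP with the class's median added, as in eight of ten or more of these steps. For this step the sum is 4.9 kcal/mol and the barrier at B3LYP-D3(BJ)/def2-SVP 4.8 kcal/mol: 0.1 kcal/mol apart, within the allowance.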